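At what point of its path does the saddle point of the step `C[C:8](Cl)=[C:2]=O.CC(C(C)C)=[C:6]=[O:7]>>C/C(C(C)C)=[C:6]1\[C@@:8](C)(Cl)[C:2](=O)[O:7]1` lie, and where does that place it among the steps of its class?

Two bonds have to be made, C8-C6 and C2-O7, and two existing bonds lose order: C8-C2 drops to a single bond, and C6-O7 drops to a single bond. Nothing is broken outright.

The step drawn here, read from left to right, is a [2+2] cycloaddition of two ketenes to a 4-alkylidene beta-lactone (the diketene type).

The molecule `C[C:8](Cl)=[C:2]=O` is a ketene. Its C8 is doubly bonded to C2, and C2 is doubly bonded to an unlabelled oxygen. C8 bears a methyl group and a chlorine atom, while C2 bears nothing beyond its two double bonds.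

The molecule `CC(=[C:6]=[O:7])C(C)C` is also a ketene, with C6 as its central carbon. C6 is doubly bonded to O7 on one side and to an unlabelled carbon on the other, and that carbon bears a methyl group and an isopropyl group. O7 is the terminal atom of this ketene, and no group sits on it. No hydrogen stands on any of the four labelled atoms.

The chlorine-bearing ketene thus reacts through its carbon-carbon double bond, and the other ketene through its carbon-oxygen double bond. The new bond C8-C6 joins the substituted end of the one to the central carbon of the other. The new bond C2-O7 joins the central carbon of the chlorine-bearing ketene to the terminal oxygen of its partner.

The product `C/C(=[C:6]1/[O:7][C:2](=O)[C@:8]1(C)Cl)C(C)C` has a ring of four atoms, running C6, C8, C2, O7 and back to C6. C8 goes from three neighbours to four, C2 and C6 each from two to three, and O7 from one to two. C8 now carries a methyl group, a chlorine atom, C2 and C6, and it is a stereocentre as drawn. C2 keeps its double bond to the unlabelled oxygen and is the carbonyl carbon of the lactone. C6 keeps its double bond to the unlabelled carbon, which stands outside the ring with its methyl and isopropyl groups. O7 links C2 and C6 within the ring.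

At B3LYP-D3(BJ)/def2-SVP in the gas phase: electronic energies, counted from the complex of the two partners; a bond's progress is the share made of its change in Wiberg bond order between the path's two ends.

The barrier comes to 26.2 kcal/mol, the reaction energy to -30.7 kcal/mol.

At the saddle point C8-C6 measures 2.01 Å (bond order 0.40) and C2-O7 measures 2.16 Å (bond order 0.18).

29%: so far, on the mean, the two forming bonds have come at the saddle point; over 251 steps of the class, computed alike, the median is 33%, and the middle eight tenths run from 26% to 44%: this step lies inside that span.

Cut in two at their median reaction energy, -30.8 kcal/mol, these steps part so: the more downhill half has its saddle points at a median of 28%, the other half at 39%: in this class the bonds have come less far at the saddle points of the more downhill steps; this step is of the less downhill half.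

Its class beside two others computed alike, in the order of their median reaction energies; each gives that median and the median of how far the bonds have come at the saddle points: a 1,3-dipolar cycloaddition of a nitrile sulfide to an alkene, 410 steps: -33.6 kcal/mol, 27%; this step's class, 251 steps: -30.8 kcal/mol, 33%; a 1,5-electrocyclisation of a vinyldiazo compound to a 3H-pyrazole, 58 steps: -2.4 kcal/mol, 41%.

In 97 of every 100 steps of this step's class the bond that stands in C8-C6's place is further along at the saddle point than the one in C2-O7's, in 0 the other way round; in 3 the two are level or no call can be made; in this step C8-C6 is the further along.

Eight of ten or more of the steps of this step's class keep within 11 points of its median; allow for as much on a next step of the class; less far the more downhill that next step is. At the more reliable ωB97M-V/def2-TZVP the median reaction energy for the 1,3-dipolar cycloaddition of a nitrile sulfide to an alkene would be about -44 kcal/mol in place of -33.6 kcal/mol. At ωB97M-V/def2-TZVP the median reaction energy for the 1,5-electrocyclisation of a vinyldiazo compound to a 3H-pyrazole would be about -9 kcal/mol in place of -2.4 kcal/mol.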